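When people quote "the barrier" of this step, which number do they mean?

Let us begin with the bonds to be made in `CC(=O)/[CH:4]=[N+:5](/C)[O-:6].CC(C)C[C:7]#[CH:8]>>CC(=O)[C@H:4]1[N:5](C)[O:6][CH:8]=[C:7]1CC(C)C`: C4-C7 and O6-C8 form, and no bond is drawn as breaking. C4-N5 drops to a single bond, and C7-C8 goes from a drawn triple bond to a drawn double bond. Now read the two partners. C4 carries the acetyl group, N5 carries a methyl group and the positive formal charge, and O6 carries the negative one. In the other molecule, C7 bears the branched alkyl chain and C8 bears a hydrogen. The product `CC(=O)[C@@H]1C(CC(C)C)=CON1C` has a ring of five atoms.

The step drawn here, read from left to right, is a 1,3-dipolar cycloaddition of a nitrone to an alkyne.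

The transition state is s-trans: the oxygen of the carbonyl group on C4 has its place on the side of its bond to C4 away from the double bond C4-N5. That gives us one saddle point, and it can carry several numbers, each correct for what it counts. So let us put the questions in order. How high does the saddle point stand above the two separated molecules? Which way does that number move when the kind of energy changes? What becomes of it on the same geometries at other levels? And where does the path end?

We need our terms fixed before any number: unless something else is named, an energy here is an electronic energy at ωB97M-V/def2-TZVP on geometries from B3LYP-D3(BJ)/def2-SVP in the gas phase and a barrier is counted from the separated molecules. On that convention, the calculation places the saddle point at a 12.4 kcal/mol barrier above the separated molecules, in electronic energy at ωB97M-V/def2-TZVP//B3LYP-D3(BJ)/def2-SVP in the gas phase.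

Now walk with me through the kinds of energy, one at a time. The next stop is a 13.5 kcal/mol barrier above the separated molecules, in electronic energy with zero-point energy at ωB97M-V/def2-TZVP//B3LYP-D3(BJ)/def2-SVP in the gas phase. After that we reach a 13.0 kcal/mol barrier above the separated molecules, in enthalpy at ωB97M-V/def2-TZVP//B3LYP-D3(BJ)/def2-SVP in the gas phase. The shift can also be counted directly on the level of the geometries: going from electronic energy to enthalpy at B3LYP-D3(BJ)/def2-SVP in the gas phase moves the barrier, counted from the separated molecules, by 0.6 kcal/mol: the two values count as about the same.

Free energy is the next kind, and here the step has a 26.6 kcal/mol barrier above the separated molecules, in free energy (harmonic, 1 atm) at ωB97M-V/def2-TZVP//B3LYP-D3(BJ)/def2-SVP in the gas phase. Going from electronic energy to free energy (harmonic, 1 atm) at B3LYP-D3(BJ)/def2-SVP in the gas phase raises the barrier, counted from the separated molecules, by 14.2 kcal/mol. Treating the low modes separately, the calculation arrives at a 27.3 kcal/mol barrier above the separated molecules, in free energy (low modes after Grimme, 1 atm) at ωB97M-V/def2-TZVP//B3LYP-D3(BJ)/def2-SVP in the gas phase. Going from electronic energy to free energy (low modes after Grimme, 1 atm) at B3LYP-D3(BJ)/def2-SVP in the gas phase raises the barrier, counted from the separated molecules, by 14.9 kcal/mol.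

One choice remains. The standard state of a free energy for dissolved molecules is the fixed reference concentration at which every species is counted. With that reference, the step shows a 24.7 kcal/mol barrier above the separated molecules, in free energy (harmonic, 1 M) at ωB97M-V/def2-TZVP//B3LYP-D3(BJ)/def2-SVP in the gas phase. Going from electronic energy to free energy (harmonic, 1 M) at B3LYP-D3(BJ)/def2-SVP in the gas phase raises the barrier, counted from the separated molecules, by 12.3 kcal/mol. With the low modes treated as well, we come to a 25.4 kcal/mol barrier above the separated molecules, in free energy (low modes after Grimme, 1 M) at ωB97M-V/def2-TZVP//B3LYP-D3(BJ)/def2-SVP in the gas phase. Going from electronic energy to free energy (low modes after Grimme, 1 M) at B3LYP-D3(BJ)/def2-SVP in the gas phase raises the barrier, counted from the separated molecules, by 13.0 kcal/mol.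

Next, hold the structures still and change only the method behind the electronic energy. On the geometries optimised at B3LYP-D3(BJ)/def2-SVP, the saddle point's and those of the minima on both sides, the barrier in electronic energy above the separated molecules in the gas phase comes to 8.1 kcal/mol at B3LYP-D3(BJ)/def2-SVP, 16.9 kcal/mol at B3LYP/6-31G(d), 7.2 kcal/mol at B3LYP-D3(BJ)/6-31G(d), 10.5 kcal/mol at ωB97X-D/def2-SVP and 12.4 kcal/mol at ωB97M-V/def2-TZVP.

Three of these can be set one by one against the level of the geometries. With B3LYP-D3(BJ)/def2-SVP as the reference, B3LYP/6-31G(d)//B3LYP-D3(BJ)/def2-SVP gives a barrier, counted from the separated molecules, that is 8.8 kcal/mol higher, in electronic energy in the gas phase. Next, with B3LYP-D3(BJ)/def2-SVP as the reference, B3LYP-D3(BJ)/6-31G(d)//B3LYP-D3(BJ)/def2-SVP moves the barrier, counted from the separated molecules, by no more than 0.9 kcal/mol, in electronic energy in the gas phase: the two values count as about the same. And with B3LYP-D3(BJ)/def2-SVP as the reference, ωB97X-D/def2-SVP//B3LYP-D3(BJ)/def2-SVP gives a barrier, counted from the separated molecules, that is 2.4 kcal/mol higher, in electronic energy in the gas phase.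

That leaves the far end of the path, at the ring. The path shows a -36.6 kcal/mol reaction energy between the minima at the two ends of the path, in electronic energy at B3LYP-D3(BJ)/def2-SVP in the gas phase. The step ends on a -40.8 kcal/mol reaction energy between the minima at the two ends of the path, in electronic energy at ωB97M-V/def2-TZVP//B3LYP-D3(BJ)/def2-SVP in the gas phase.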